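The bond that has to be made in `CC(=O)[C:7]([C:4](C)=[CH2:9])=[N+:5]=[N-:6]>>CC(=O)[C:7]1=[C:4](C)[CH2:9][N:6]=[N:5]1` is C9-N6. The step drawn here, read from left to right, is a 1,5-electrocyclisation of a vinyldiazo compound to a 3H-pyrazole.

Start with the left side. The reactant is a diazo ketone. C7 is the diazo carbon, joined to N5, and N5 is joined to the terminal N6. As drawn, N5 carries the positive formal charge and N6 the negative one. C7 has two carbon neighbours: the carbonyl carbon of an acetyl group, and C4. C4 bears a methyl group and is double-bonded to C9, a methylene end with two hydrogens. The reacting atoms therefore lie in an open chain of five, C9, C4, C7, N5 and N6, and the two ends of that chain, C9 and N6, share no bond on the left.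

Now the changes, one at a time. C9-N6 forms, and it is the one new bond of the step: the methylene end meets the terminal nitrogen, so the open chain closes. C9-C4 drops to a single bond. C4-C7 rises to a double bond. C7-N5 drops to a single bond. N5-N6 is drawn double on both sides of the arrow. The drawn structures show no bond lost outright.

What is new in the product is a five-membered ring with two nitrogens side by side, and it carries no formal charges. C9 is a ring methylene bonded to N6, while the methyl group on C4 and the acetyl group on C7 are as they were on the left.

Both barriers are electronic energies in the gas phase, counted from the reactant at its lowest located minimum, on geometries from B3LYP-D3(BJ)/def2-SVP. This step's barrier reads 25.4 kcal/mol at B3LYP/def2-SVP and 25.2 kcal/mol at B3LYP-D3(BJ)/def2-SVP, a move by -0.2 kcal/mol. Among the 57 steps of its class computed alike the median move is -0.3 kcal/mol; between -0.8 kcal/mol and -0.1 kcal/mol lie eight of ten: this step lies inside that span. A small median move, -0.3 kcal/mol: what counts on a next step of this class computed alike is the allowance, 0.5 kcal/mol around the barrier at B3LYP/def2-SVP with the median added: it held in eight of ten or more of these steps. On this step itself 25.4 kcal/mol with the median added gives 25.1 kcal/mol, 0.1 kcal/mol from the 25.2 kcal/mol at B3LYP-D3(BJ)/def2-SVP: within that allowance; with nothing added the two barriers lie 0.2 kcal/mol apart; this step is one of the 57 steps counted.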